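`c1(CO[c:1]2[cH:5][cH:8]c(cc2-n2nncc2)-c2[nH]c(c(C(=O)O)cn2)=O)ccc(cc1)C.F[C:4](F)F`

How hard is this step, and how far apart are C5 and C4 at its transition state: `c1(CO[c:1]2[cH:5][cH:8]c(cc2-n2nncc2)-c2[nH]c(c(C(=O)O)cn2)=O)ccc(cc1)C.F[C:4](F)F>>[C:4](F)(F)([C@H:5]1[CH:8]=C(C=C([C:1]1OCc1ccc(cc1)C)n1ccnn1)c1ncc(c([nH]1)=O)C(O)=O)F`?

Let us begin with what the forecaster could see, and what it could not. It had the structures and the bonds that change, and it had no number from the calculation. So read the drawing as it did. C1 carries the ether oxygen, and C5 is the ring carbon bonded to C1 and C8. C4 is the carbon of the trifluoromethyl radical. In the product C5 bears a hydrogen and the trifluoromethyl group, C5-C4 is the new bond, and C1-C5 and C5-C8 are drawn as single bonds.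

What happens here is an addition of a small carbon radical to a carbon of a six-membered aromatic ring.

The forecaster reasoned that the trifluoromethyl radical is electrophilic. It argued that the oxygen on C1 would stabilize the developing spin and the partial positive charge on the ring. The forecaster judged that this polar match should make C5 one of the better sites. It reasoned that the triazole and the pyrimidinone sit meta to C5 and would only slightly temper the ring's nucleophilicity. The forecaster assumed that C5 would cost little to reach with only hydrogen on it. A strong new carbon-carbon bond should make the step clearly exothermic despite the disrupted aromatic ring. The forecaster concluded that the transition state should be early. It expected the barrier to come mainly from the start of pyramidalization at C5 and the partial loss of the ring's aromatic character. The forecaster inferred that an early transition state implies a forming bond stretched well beyond its length in the product.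

Now we can turn to the energy. Here, energies are gas-phase electronic energy, measured from the separated molecules.

Both energies and geometries were taken from OrbMol v2 (a neural network potential).

The computation gives a barrier of 3.4 kcal/mol, and the blind forecast of 2.5 kcal/mol for the barrier proved 0.9 kcal/mol too low. The barrier comes from one initial conformer.

Next, look at the geometry around C5. The ring there has C1-C5 measuring 1.39 Å in the path's first minimum and a C5-C8 distance of 1.38 Å at the path's start. On the other side of the reaction, the computed structure has C1-C5 measuring 1.50 Å at the product end of the path, a C5-C8 distance of 1.50 Å at the path's end and a C5-C4 distance of 1.54 Å at the product end. The structure between those two has C1-C5 at 1.42 Å at the transition state and a C5-C8 distance of 1.41 Å in the transition structure.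

For the new bond itself, the same structure has C5-C4 of length 2.17 Å in the transition structure, and the forecast of 2.35 Å for C5-C4 turned out 0.18 Å too long. The potential imitates ωB97M-V in def2-TZVPD. To agree with DFT on similar steps, the energy of the separated reactants was raised by four tenths of a kcal/mol.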